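A boron atom with two methyl groups on one side and an aldehyde carbon with a difluorinated aryl ring on the other are what sit at the reacting atoms of `C[B:5](C)[O:1][CH:2]=[CH2:9].Fc1cc(F)cc([CH:6]=[O:4])c1>>C[B:5](C)[O:4][C@H:6](c1cc(F)cc(F)c1)[CH2:9][CH:2]=[O:1]`. As drawn, from left to right, this step is an aldol addition of a boron enolate to an aldehyde over a ring of six in which boron passes from the enolate's oxygen to the aldehyde's.

One reactant, `[CH2:9]=[CH:2][O:1][B:5](C)C`, is the boron enolate: B5 is tied through O1 to C2, and C2, which bears one hydrogen, is doubly bonded to the terminal methylene carbon C9. The other reactant, `[O:4]=[CH:6]c1cc(F)cc(F)c1`, is an aromatic aldehyde: C6 is doubly bonded to O4, bears one hydrogen and is attached to a benzene ring with two fluorine atoms, each meta to that attachment. The product, `C[B:5](C)[O:4][C@@H:6]([CH2:9][CH:2]=[O:1])c1cc(F)cc(F)c1`, is a single molecule with a boron alkoxide at one end and an aldehyde group at the other. Two bonds are new on the product side: C9-C6, which links the two carbon chains, and B5-O4, which places boron on the oxygen of the former aldehyde. One bond is gone: O1-B5. As drawn, C2-O1 rises to a double bond, while C9-C2 and O4-C6 each drop to a single bond. The atoms of the ring of six run B5, O1, C2, C9, C6, O4. C2 is the carbon of the new aldehyde group, and C9 is a methylene link between C2 and C6. C6 carries four different groups on the product side, and the product is drawn with one configuration at that carbon.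

Geometries, harmonic frequencies and energies are all computed at B3LYP-D3(BJ)/def2-SVP in the gas phase; throughout this class two molecules become one; each reaction energy is the difference between the separate, relaxed molecules of the two sides: what the product side has, less what the reactant side has. The electronic reaction energy of this step, -25.3 kcal/mol, becomes -22.6 kcal/mol with zero-point energy: the correction amounts to +2.7 kcal/mol. Zero-point energy is what vibrations hold even at absolute zero, and the correction is its change from the reactant side to the product side; one molecule made from two has more vibrations than the two had together. Taking every class together, over 30,156 computed steps in which two molecules become one, none larger than 28 non-hydrogen atoms, the corrections centre on a median of +4.5 kcal/mol, with four in five between +3.4 kcal/mol and +5.6 kcal/mol; a step of an unknown class can go by the rule by the count of molecules: add 4.5 kcal/mol to its electronic reaction energy, with a margin of 1.1 kcal/mol. That margin comes from the classes counted, most of them cycloadditions, and holds less often outside them. Counting this class alone, 70 steps give a median correction of +4.2 kcal/mol, four in five between +3.3 kcal/mol and +4.8 kcal/mol; the step told here stands under that range. Knowing the class sharpens the estimate: add 4.2 kcal/mol to the electronic reaction energy of a further step to reach the one with zero-point energy, margin 0.9 kcal/mol, and at least four in five of the counted corrections lie that near the median; the margins told here describe the correction's spread, not the reaction energy's accuracy. On this step the rule by the count of molecules gives -20.8 kcal/mol against -22.6 kcal/mol computed: 1.8 kcal/mol apart, outside the count's margin of 1.1 kcal/mol. By the class's median, -25.3 kcal/mol plus 4.2 kcal/mol, the estimate for this step is -21.1 kcal/mol: a gap of 1.5 kcal/mol to the computed -22.6 kcal/mol, outside the class's margin of 0.9 kcal/mol; of the two the class's rule lands nearer.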